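`C[C:8](C)=[C:7]=O.c1coc([C:4]#[CH:6])c1`

Two methyl groups sit on C8 of the ketene `C[C:8](C)=[C:7]=O`, and its neighbour C7 carries the oxygen. The alkyne partner has only a hydrogen on C6. On C4 it carries the group that varies: a 2-furyl ring, joined through the ring carbon next to the ring oxygen, in `C#Cc1ccco1`, and a trimethylsilyl group, joined through silicon, in `C#C[Si](C)(C)C`.

What do the structures say must happen? For the 2-furyl member the reaction as drawn is `C[C:8](C)=[C:7]=O.c1coc([C:4]#[CH:6])c1>>C[C:8]1(C)[C:7](=O)[CH:6]=[C:4]1c1ccco1`. C8-C4 and C7-C6 are the new bonds, C8-C7 drops to a single bond, and C6-C4 ends up as a double bond. The product `C[C:8]1(C)[C:7](=O)[CH:6]=[C:4]1c1ccco1` has a four-membered ring, and `C[C:8]1(C)[C:7](=O)[CH:6]=[C:4]1[Si](C)(C)C` has the same ring. The one change therefore sits directly on C4, an atom that takes up a new bond.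

What should this change do to the barrier? The forecaster pictured C6 attacking the carbonyl carbon C7 as a nucleophile. It expected positive character to collect on C4, while the ketene part would carry negative charge. The forecaster reasoned that the furan ring would push electron density along the triple bond toward C6. It argued that the same ring would spread the positive charge on C4. The forecaster judged that silicon directly on C4 would help a cation only weakly. It expected the 2-furyl member to have the lower barrier, and it guessed a size for the gap.

The level is ωB97M-V/def2-TZVP//B3LYP-D3(BJ)/def2-SVP in the gas phase and the energies are given in electronic energy, unless something else is named; a barrier is counted from the separated molecules. The blind forecast that the 2-furyl member would have the lower barrier holds: the barrier in electronic energy above the separated molecules at ωB97M-V/def2-TZVP//B3LYP-D3(BJ)/def2-SVP in the gas phase for the 2-furyl member, 22.2 kcal/mol, is lower than that for the trimethylsilyl member, 23.9 kcal/mol. As for the size of the gap, the blind forecast of 5.0 kcal/mol for the gap by which the 2-furyl member would lie below the other, both barriers taken in electronic energy above the separated molecules at ωB97M-V/def2-TZVP//B3LYP-D3(BJ)/def2-SVP in the gas phase, came out 3.3 kcal/mol too large. From one member to the other, the barrier in electronic energy above the separated molecules at ωB97M-V/def2-TZVP//B3LYP-D3(BJ)/def2-SVP in the gas phase of the 2-furyl member lies 1.7 kcal/mol below that of the trimethylsilyl member. And at the level of the geometries? The barrier in electronic energy above the separated molecules at B3LYP-D3(BJ)/def2-SVP in the gas phase for the trimethylsilyl member, 16.9 kcal/mol, is higher than that for the 2-furyl member, 14.4 kcal/mol.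

What do the two transition states look like? The varied group stands on C4. The bond to ask about then is C8-C4. C8-C4 at the transition state of the trimethylsilyl member, 2.83 Å, is shorter than that bond at the transition state of the 2-furyl member, 3.12 Å. Then comes the bond at C6, where C7-C6 at the transition state of the 2-furyl member, 1.87 Å, is longer than that bond at the transition state of the trimethylsilyl member, 1.76 Å.

How do the two forming bonds stand within each member? The bond orders are of Wiberg's kind, in the IAO basis, at B3LYP-D3(BJ)/def2-SVP. By these orders, at the transition state of the trimethylsilyl member, C7-C6 is further along than C8-C4, and C7-C6 is further along than C8-C4 at the transition state of the 2-furyl member.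

How far have the forming bonds come overall? The mean share of their change in bond order that the two forming bonds have made at the transition state of the 2-furyl member, 25%, is smaller than that at the transition state of the trimethylsilyl member, 34%. Where do the two saddle points stand on the path? The transition state is early in both members.

How evenly do the two bonds change? The synchronicity at the transition state of the trimethylsilyl member, 0.47, is larger than that at the transition state of the 2-furyl member, 0.32.

And where does the step end? The reaction energy in electronic energy between the separate, relaxed molecules of the two sides at ωB97M-V/def2-TZVP//B3LYP-D3(BJ)/def2-SVP in the gas phase for the 2-furyl member, -49.0 kcal/mol, is lower than that for the trimethylsilyl member, -36.6 kcal/mol.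

Does the C8-C4 distance at the transition state go along with the barrier here?

In this pair the lower barrier in electronic energy above the separated molecules at ωB97M-V/def2-TZVP//B3LYP-D3(BJ)/def2-SVP in the gas phase goes with the longer C8-C4 distance at the transition state.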